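Question: in the step `C[CH2:9][OH:6].CCC/[CH:8]=[N:3]/C>>C[CH:9]=[O:6].CCC[CH2:8][NH:3]C`, which bonds change, and how far apart do two levels of calculation place its barrier? The step drawn here, read from left to right, is an uncatalysed transfer of two hydrogens from an alcohol to an imine. The bonds to be made are H9-C8 and H6-N3; the bonds to be broken are H9-C9 and O6-H6. The alcohol is ethanol, `C[CH2:9][OH:6]`: C9 bears a methyl group, O6, H9 and one further hydrogen, and O6 bears H6. The imine, `CCC/[CH:8]=[N:3]/C`, has a double bond between C8 and N3; C8 bears a propyl group and one hydrogen, and N3 bears a methyl group. C9-O6 rises to a double bond in acetaldehyde, `C[CH:9]=[O:6]`. C8-N3 drops to a single bond in the secondary amine `CCC[CH2:8][NH:3]C`, where C8 now bears the former H9 and N3 now bears the former H6. Geometries from B3LYP-D3(BJ)/def2-SVP; on them electronic energies in the gas phase, barriers from the separated molecules. From M06-2X/def2-TZVP to ωB97M-V/def2-TZVP this step's barrier goes from 29.3 kcal/mol to 29.2 kcal/mol: by -0.1 kcal/mol. In its class the 188 steps computed alike have a median move of -0.1 kcal/mol; eight of ten moves range from -0.7 kcal/mol to +0.3 kcal/mol: this step lies inside that span. A small median move, -0.1 kcal/mol: the allowance is what to mind; take what M06-2X/def2-TZVP gives for the barrier of a next step computed alike, add the class's median, and the result estimates the ωB97M-V/def2-TZVP barrier within an allowance of 0.6 kcal/mol: in the class itself that held for eight of ten or more of the steps. With nothing added this step's barriers at M06-2X/def2-TZVP and at ωB97M-V/def2-TZVP lie 0.1 kcal/mol apart; counting the median in, the sum is 29.2 kcal/mol, the distance 0.0 kcal/mol: within the allowance. This step belongs to the 188 steps counted.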